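`CC(=O)OC[C:5]([C-:2](C#N)[N+:9](C1CC1)=[CH2:6])=[O:4]`

One bond has to be made in this step, C6-O4, and none has to be broken outright: `CC(=O)OC[C:5]([C-:2](C#N)[N+:9](C1CC1)=[CH2:6])=[O:4]>>CC(=O)OC[C:5]1=[C:2](C#N)[N:9](C2CC2)[CH2:6][O:4]1`. The step drawn here, read from left to right, is a ring closure of an acyl azomethine ylide to a 4-oxazoline.

Take the left side atom by atom. In `[CH2:6]=[N+:9]([C-:2](C#N)[C:5](=[O:4])COC(C)=O)C1CC1` N9 carries the positive charge and C2 the negative one. C6 is a bare methylene end, tied to N9 by a double bond. C2 holds the cyano group and is joined to both N9 and C5. C5 is a carbonyl carbon with O4 as its oxygen, and its other neighbour is a methylene that carries the acetate ester group. N9 also bears the cyclopropyl ring. So the chain C6, N9, C2, C5, O4 has its two ends at C6 and O4, and those are the atoms that have to meet. Each of them keeps its neighbour in the drawing: C6 stays on N9, and O4 stays on C5.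

On the right, `CC(=O)OC[C:5]1=[C:2](C#N)[N:9](C2CC2)[CH2:6][O:4]1` has a five-membered ring and no formal charges. Going round it from C5, the ring runs through C2, N9, C6 and O4 and back to C5. As drawn, N9-C6 drops to a single bond, C5-O4 drops to a single bond as well, and C2-C5 rises to a double bond. The cyano group, the cyclopropyl ring and the ester side chain stand on the same atoms on both sides of the arrow. The drawing leaves the energies open.

The setting, unless another is named: electronic energy, B3LYP-D3(BJ)/def2-SVP, the gas phase, with a barrier measured from the minimum at the reactant end of the path. Bond orders are Wiberg bond orders in the IAO basis.

Look at C6 and O4 in the calculation: at 4% of the stretch of the path in which the bonds change, the electronic energy at B3LYP-D3(BJ)/def2-SVP in the gas phase is 1.1 kcal/mol above the minimum at the reactant end of the path, with C6-O4 at 2.41 Å (bond order 0.14). Where does the transition state lie? The transition state is reached at 50% of the stretch of the path in which the bonds change. How high does it stand? The calculation gives a 3.3 kcal/mol barrier at B3LYP-D3(BJ)/def2-SVP in the gas phase, in electronic energy, above the minimum at the reactant end of the path, beside a 1.9 kcal/mol barrier at ωB97M-V/def2-TZVP//B3LYP-D3(BJ)/def2-SVP in the gas phase, in electronic energy, above the minimum at the reactant end of the path. How far has the bond change come at that transition state? Judged by how far the bond change has come at the transition state, 37% (under 40% early, over 60% late), the transition state is early; the per cent of the stretch says where it lies on the way, which is another measure. At which point of the stretch is C6-O4 midway through its change? C6-O4 has made half of its change by 62% of the stretch of the path in which the bonds change.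

C6 and O4 are the atoms to look at once more: at 74% of the stretch of the path in which the bonds change, the electronic energy at B3LYP-D3(BJ)/def2-SVP in the gas phase is 0.9 kcal/mol above the minimum at the reactant end of the path, with C6-O4 at 1.76 Å (bond order 0.61). At 74% of that stretch the path is not yet at its end: the energy there lies 8.0 kcal/mol above the minimum at the product end of the path. The calculation gives a -7.1 kcal/mol reaction energy at B3LYP-D3(BJ)/def2-SVP in the gas phase, in electronic energy, between the minima at the two ends of the path.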